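We write the step up first: `C[CH:9]([N:2](O)[OH:8])[CH3:7]>>C[C@H:9]([OH:8])[N:2](O)[CH3:7]`. The forecaster pictured one exchange across the carbon-nitrogen bond between C9 and N2, with the methyl group C7 walking onto N2 and the hydroxyl oxygen O8 walking onto C9.

Let us read the drawing with that picture in mind. C9 carries C7, a second methyl group, a hydrogen and N2; N2 carries O8 and a second hydroxyl group. On the right, C7 is bonded to N2 and O8 is bonded to C9. So two bonds form, C7-N2 and C9-O8, and two break, C9-C7 and N2-O8.

The forecaster expected a compact ring of four atoms at the transition state with both groups bridging the carbon-nitrogen axis. Double migrations of this sort were thought to be intrinsically costly. It reasoned that a methyl group with no lone pair and no pi system would bridge poorly. The hydroxyl oxygen was thought to bridge somewhat better through its lone pairs. The forecaster assumed that the second hydroxyl on nitrogen would offer little help. From these costs it reasoned its way to one figure for the barrier. The forecaster argued that two simultaneous migrations should keep the transition state central. It expected the forming bond from oxygen to carbon to be stretched and the breaking bond from oxygen to nitrogen to be elongated, with the oxygen bridging its two partners.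

Now we turn to the calculation. What follows is electronic energy at ωB97M-V/def2-TZVP on geometries from B3LYP-D3(BJ)/def2-SVP in the gas phase wherever nothing else is named, with each barrier counted from the minimum at the reactant end of the path. We begin with the overall step, which comes out with a reaction energy of -22.1 kcal/mol in electronic energy between the minima at the two ends of the path at ωB97M-V/def2-TZVP//B3LYP-D3(BJ)/def2-SVP in the gas phase. Now the climb itself: the calculation arrives at a barrier of 93.8 kcal/mol in electronic energy above the minimum at the reactant end of the path at ωB97M-V/def2-TZVP//B3LYP-D3(BJ)/def2-SVP in the gas phase. The blind forecast of 62.0 kcal/mol for the barrier in electronic energy above the minimum at the reactant end of the path at ωB97M-V/def2-TZVP//B3LYP-D3(BJ)/def2-SVP in the gas phase lies 31.8 kcal/mol under the calculated value.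

Let us go to the geometry, taking the oxygen first. On its carbon side, the optimised structure has a C9-O8 distance of 2.00 Å at the transition state. The forecast of 2.00 Å for C9-O8 is exactly the calculated value and counts as a hit. On its nitrogen side, we start from an N2-O8 distance of 1.40 Å at the reactant end of the path and arrive at an N2-O8 distance of 2.14 Å at the transition state. The forecast of 1.85 Å for N2-O8 is 0.29 Å shorter than the calculated value. For the methyl group we write down a C9-C7 distance of 1.52 Å at the reactant end of the path and then a C9-C7 distance of 2.09 Å at the transition state, and beside them a C7-N2 distance of 2.21 Å.

Next we want the electrons on the board. Charges are IAO charges and bond orders are Wiberg bond orders in the IAO basis, at B3LYP-D3(BJ)/def2-SVP. For the oxygen we note O8 with a charge of -0.43 e at the reactant end of the path and O8 with a charge of -0.72 e at the transition state. For the carbon it joins we note C9 with a charge of 0.01 e at the reactant end of the path and C9 with a charge of 0.15 e at the transition state.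

How far has each bond come? The bond order of C7-N2 at the transition state, 0.28, and that of C9-O8, 0.29, are about the same, and the bond order of N2-O8 at the transition state, 0.30, is smaller than that of C9-C7, 0.37. Of the forming pair, C7-N2 has covered 27% of the way to its product bond order at the transition state, and C9-O8 has covered 27% of the way to its product bond order. Of the breaking pair, C9-C7 has covered 63% of the way to its product bond order, and N2-O8 has covered 74% of the way to its product bond order. Along the path C7-N2 lags behind N2-O8, and along the path C9-O8 lags behind N2-O8. The path runs in one stage. Across the whole set of reacting atoms, the four forming and breaking bonds have made 48% of their change in bond order on average at the transition state. The blind forecast that the transition state would be central holds: the saddle point is central.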